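Here is our reaction, as drawn: `C[C:1]#[N+:6][S-:4].C/[CH:5]=[N:7]/c1ccccc1>>C[C:1]1=[N:6][S:4][N:7](c2ccccc2)[C@@H:5]1C`. Start with what sits on the reacting atoms. C1 carries a methyl group and is triply bonded to N6, the atom with the formal positive charge, and N6 is joined to S4, the atom with the formal negative charge. In the other partner, C5 carries a methyl group and one hydrogen, and N7 carries a phenyl ring. What must change? Two bonds form: C1-C5 and S4-N7. C5-N7 drops to a single bond, and C1-N6 is drawn triple on the left and double on the right. The product holds a five-membered ring.

The step drawn here, read from left to right, is a 1,3-dipolar cycloaddition of a nitrile sulfide to an imine. This way round is computed here as a rival to the other one; whether partners of these two kinds take it in an experiment is not said here.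

So you have one saddle point. How high is it? And does it keep its height when you change the kind of energy or the method? Let's take those questions in turn, and we need a convention for that. Take this one: unless something else is named, an energy here is an electronic energy at ωB97M-V/def2-TZVP on geometries from B3LYP-D3(BJ)/def2-SVP in the gas phase, and a barrier is counted from the separated molecules.

Our starting point is the bare electronic energy, and the step has a barrier in electronic energy above the separated molecules at ωB97M-V/def2-TZVP//B3LYP-D3(BJ)/def2-SVP in the gas phase that comes to 17.8 kcal/mol. Now change the kind of energy, one move at a time. Bring in the vibrations at zero kelvin, and you arrive at a barrier in electronic energy with zero-point energy above the separated molecules at ωB97M-V/def2-TZVP//B3LYP-D3(BJ)/def2-SVP in the gas phase that comes to 18.8 kcal/mol. What about enthalpy? The calculation has a barrier in enthalpy above the separated molecules at ωB97M-V/def2-TZVP//B3LYP-D3(BJ)/def2-SVP in the gas phase that comes to 18.2 kcal/mol. Go on to free energy, and the step shows a barrier in free energy (harmonic, 1 atm) above the separated molecules at ωB97M-V/def2-TZVP//B3LYP-D3(BJ)/def2-SVP in the gas phase that comes to 30.6 kcal/mol.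

What do we do about the soft vibrations? The treatment of low modes after Grimme gives each vibration an entropy between that of a harmonic oscillator and that of a free rotor, closer to the rotor the softer the vibration, while zero-point energy and enthalpy stay harmonic. With that treatment you find a barrier in free energy (low modes after Grimme, 1 atm) above the separated molecules at ωB97M-V/def2-TZVP//B3LYP-D3(BJ)/def2-SVP in the gas phase that comes to 31.4 kcal/mol.

Now switch the standard state. With harmonic modes, the saddle point stands at a barrier in free energy (harmonic, 1 M) above the separated molecules at ωB97M-V/def2-TZVP//B3LYP-D3(BJ)/def2-SVP in the gas phase that comes to 28.7 kcal/mol. With the low modes after Grimme, you read a barrier in free energy (low modes after Grimme, 1 M) above the separated molecules at ωB97M-V/def2-TZVP//B3LYP-D3(BJ)/def2-SVP in the gas phase that comes to 29.5 kcal/mol.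

Next, go back to electronic energy, keep the geometries, and change the method. With the saddle point and the minima on both sides kept as optimised at B3LYP-D3(BJ)/def2-SVP, the barrier in electronic energy above the separated molecules in the gas phase comes to 10.8 kcal/mol at B3LYP-D3(BJ)/def2-SVP, 13.9 kcal/mol at B3LYP-D3(BJ)/def2-TZVP, 17.7 kcal/mol at M06-2X/6-311+G(d,p), 19.2 kcal/mol at M06-2X/def2-TZVP and 17.8 kcal/mol at ωB97M-V/def2-TZVP. How does each of these compare with the method that made the geometries? Take them one by one. Going from B3LYP-D3(BJ)/def2-SVP to B3LYP-D3(BJ)/def2-TZVP//B3LYP-D3(BJ)/def2-SVP, in electronic energy in the gas phase, raises the barrier, counted from the separated molecules, by 3.1 kcal/mol. Next, going from B3LYP-D3(BJ)/def2-SVP to M06-2X/6-311+G(d,p)//B3LYP-D3(BJ)/def2-SVP, in electronic energy in the gas phase, raises the barrier, counted from the separated molecules, by 6.9 kcal/mol. And going from B3LYP-D3(BJ)/def2-SVP to M06-2X/def2-TZVP//B3LYP-D3(BJ)/def2-SVP, in electronic energy in the gas phase, raises the barrier, counted from the separated molecules, by 8.4 kcal/mol.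

Where does the step lead? The path has a reaction energy in electronic energy between the minima at the two ends of the path at B3LYP-D3(BJ)/def2-SVP in the gas phase that comes to -14.3 kcal/mol. It also has a reaction energy in electronic energy between the minima at the two ends of the path at ωB97M-V/def2-TZVP//B3LYP-D3(BJ)/def2-SVP in the gas phase that comes to -23.8 kcal/mol.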